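How high is the barrier for this step, and what does its transition state look like?

Let us go through it patiently, and let us start with somebody who had to answer you blind. The forecaster could see the two structures, the bonds that change, the level of theory and the medium. It could see no number of the calculation: no energy, no length, no bond order. Stand where it stood and read the reaction as drawn: `C[C@@H:8]1N[C@@H:4]1[C@@H:6](C)[NH2:2]>>C[C@@H:8]1N[C@H:4]([NH2:2])[C@@H:6]1C`.

Take the left side slowly. C4 belongs to a three-membered ring together with C8 and the ring nitrogen. C8 carries a methyl group. C4 carries the side-chain carbon C6, and C6 bears a second methyl group and the amino nitrogen N2. On the right side the ring has four atoms: C8, the ring nitrogen, C4 and C6. N2 now stands on C4, the carbon between the two nitrogens. So C4-C8 breaks, C6-N2 breaks, C8-C6 forms and C4-N2 forms.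

Now follow the forecaster's reasoning from those structures. The forecaster pictured a concerted exchange of two bonds in which C4, C6, C8 and N2 would each be partly bonded to two partners at once. It reasoned that both old bonds would have to stretch substantially before either new bond gained much. The forecaster thought that a double migration of this kind in a neutral molecule would be intrinsically costly. It argued that the bent C4-C8 bond would offer some help, and that the lone pair of N2 could bridge between C6 and C4. It reasoned that one small ring would simply be traded for another, and it expected a central transition state. Both forming bonds should still be long there, and the forecaster expected C8-C6 to be the longer of the two because it would form between two substituted carbons. It inferred from all this a figure for the barrier and a length for each forming bond.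

Now we can turn to the calculation, and energy comes first. Barriers are counted from the minimum at the reactant end of the path; unless something else is named they are given in electronic energy, in the gas phase, at B3LYP-D3(BJ)/def2-SVP. For the balance of the whole step, the calculation has a -11.4 kcal/mol reaction energy in electronic energy between the minima at the two ends of the path at B3LYP-D3(BJ)/def2-SVP in the gas phase. The climb to the transition state is a barrier in electronic energy above the minimum at the reactant end of the path at B3LYP-D3(BJ)/def2-SVP in the gas phase that comes to 96.2 kcal/mol. The blind forecast of 52.0 kcal/mol for the barrier in electronic energy above the minimum at the reactant end of the path at B3LYP-D3(BJ)/def2-SVP in the gas phase lies 44.2 kcal/mol under the calculated value.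

Next comes the geometry. For scale, take the two bonds being given up, which stand as C4-C8 at 1.49 Å at the reactant end of the path and C6-N2 at 1.47 Å. The two new bonds appear in their finished form as C8-C6 at 1.56 Å at the product end of the path and C4-N2 at 1.44 Å. With those yardsticks in hand, look at the top of the climb, beginning with the carbon-carbon contact. The optimised structure has C8-C6 at 2.79 Å at the transition state. The forecast of 2.15 Å for C8-C6 is 0.64 Å shorter than the calculated value. The amino nitrogen, on its way to its new carbon, shows C4-N2 at 1.56 Å. The forecast of 2.05 Å for C4-N2 is 0.49 Å longer than the calculated value. The two departing bonds in that same structure stand as C4-C8 at 2.33 Å and C6-N2 at 1.71 Å.

Distances alone leave one question open: how far has each bond really come? Two further measures help here. By bond order is meant the Wiberg bond order in the IAO basis, by charge the IAO charge. Begin with the two carbons of the ring bond that breaks. C8 shows a charge of -0.02 e on C8 at the reactant end of the path and a charge of -0.45 e on C8 at the transition state. Its partner C4 shows a charge of -0.03 e on C4 at the reactant end of the path and a charge of 0.14 e on C4 at the transition state.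

Then go to the bonds themselves. Within the departing pair, the bond order of C4-C8 at the transition state, 0.03, is smaller than that of C6-N2, 0.64. Within the incoming pair, the bond order of C8-C6 at the transition state, 0.15, is smaller than that of C4-N2, 0.77. Now set each bond against its own starting and finishing values. For the departing pair, C4-C8 has covered 98% of the way to its product bond order at the transition state, and C6-N2 has covered 37% of the way to its product bond order. For the incoming pair, C8-C6 has covered 15% of the way to its product bond order, and C4-N2 has covered 73% of the way to its product bond order. Along the path the bonds change in one stage, and along the path C4-C8 changes before C4-N2. On average the four forming and breaking bonds stand at 56% of their change in bond order at the transition state. The blind forecast that the transition state would be central holds: the transition state is central.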